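Notes to self on this step. The forecaster had the structures, the bonds that change, the level and the medium in front of it, and not one number from the calculation. The step as drawn is `CS[C:7](=[S:6])[O:8][CH2:9][CH2:3]CC#N>>CS[C:7]([SH:6])=[O:8].N#CC[CH:3]=[CH2:9]`.

The step drawn here, read from left to right, is a Chugaev elimination.

Reading the drawing: S6 is double-bonded to C7, and C7 also carries the methylthio group and O8. O8 is joined to C9, C9 is bonded to C3, and C3 carries H3 and the cyanomethyl group. H3-S6 forms, H3-C3 breaks and C9-O8 breaks. On the way to the products, C3-C9 rises to a double bond, O8-C7 rises to a double bond and C7-S6 drops to a single bond.

Now the reasoning from the structures alone. The forecaster pictured S6 reaching over to take H3 from C3 as C9-O8 parted. The forecaster reasoned that the methylthio group on C7 should make S6 a decent, soft acceptor of hydrogen. It thought the cyano group could lend at most a slight polarization to help the hydrogen leave. The forecaster expected a barrier somewhat below that of a simple carboxylate ester. For the geometry, the carbon-oxygen bond should already be well stretched, and the hydrogen should sit between carbon and sulfur. The forecaster reasoned that the long reach of a sulfur-hydrogen bond should carry over to the forming H3-S6 distance. The forecaster judged both events to be equally under way at the saddle point, and it concluded that the transition state should be central.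

Now the calculation. The path runs in one stage. At the saddle point the reacting atoms form a ring of six atoms, and the calculation finds a single imaginary frequency of 639i cm-1. Within that motion, of the stretching of the three forming and breaking bonds in the imaginary mode, H3-S6 makes up 50%. On the same count, of the stretching of the three forming and breaking bonds in the imaginary mode, C9-O8 makes up 9%.

Take the breaking bond to oxygen. The path starts with C9-O8 at 1.44 Å at the reactant end of the path and reaches C9-O8 at 2.05 Å at the transition state. The forecast of 2.00 Å for C9-O8 came out 0.05 Å too short, which counts as a hit.

Next the sulfur side. The product end has H3-S6 at 1.35 Å at the product end of the path, and the saddle point has H3-S6 at 1.76 Å at the transition state. The forecast of 1.65 Å for H3-S6 came out 0.11 Å too short. On the carbon side of the hydrogen, the path starts with H3-C3 at 1.10 Å at the reactant end of the path and reaches H3-C3 at 1.26 Å at the transition state.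

Distances alone leave the bonding open. By bond order is meant the Wiberg bond order in the IAO basis, by charge the IAO charge. The saddle point has an H3-S6 bond order of 0.36 at the transition state, an H3-C3 bond order of 0.55 and a C9-O8 bond order of 0.33. Beside them stand a C3-C9 bond order of 1.34, an O8-C7 bond order of 1.52 and a C7-S6 bond order of 1.27. The bond order of C9-O8 at the transition state, 0.33, is smaller than that of H3-C3, 0.55. O8 carries a charge of -0.30 e on O8 at the reactant end of the path and a charge of -0.41 e on O8 at the transition state.

How far has each bond come? H3-S6 has covered 36% of the way to its product bond order, H3-C3 has covered 42% of the way to its product bond order and C9-O8 has covered 64% of the way to its product bond order. On average the three forming and breaking bonds stand at 47% of their change in bond order, with a synchronicity of 0.83 at the transition state. At the transition state, C9-O8 is further along than H3-C3, and at the transition state, C9-O8 is further along than H3-S6. The forecaster's guess that both events would be equally under way does not hold: C9-O8 cleavage runs ahead of the hydrogen transfer. On the overall look of the saddle point, the blind forecast that the transition state would be central holds: the saddle point is central.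

Last comes the energy. What follows is electronic energy at B3LYP-D3(BJ)/def2-SVP in the gas phase wherever nothing else is named, with each barrier counted from the reactant at its lowest located minimum. Across the whole step the calculation gives a 16.0 kcal/mol reaction energy in electronic energy between the separate, relaxed molecules of the two sides at B3LYP-D3(BJ)/def2-SVP in the gas phase. The climb to the saddle point comes out as a 41.0 kcal/mol barrier in electronic energy above the reactant at its lowest located minimum at B3LYP-D3(BJ)/def2-SVP in the gas phase. The blind forecast of 36.0 kcal/mol for the barrier in electronic energy above the reactant at its lowest located minimum at B3LYP-D3(BJ)/def2-SVP in the gas phase came out 5.0 kcal/mol too low.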